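`O=[N+]([O-])c1ccc([C:3](=[CH2:6])/[CH:4]=[CH:1]\[CH3:9])cc1`

Two bonds to hydrogen carry this reaction: H9-C9 breaks and H9-C6 forms. Before believing anything else about it, it pays to check what the drawing itself demands. The reactant is `O=[N+]([O-])c1ccc([C:3](=[CH2:6])/[CH:4]=[CH:1]\[CH3:9])cc1`, the product `O=[N+]([O-])c1ccc(/[C:3]([CH3:6])=[CH:4]/[CH:1]=[CH2:9])cc1`.

In the reactant H9 sits on the methyl carbon C9. C9 is bonded to C1, C1 is double-bonded to C4, C4 is single-bonded to C3, and C3 carries both the nitrophenyl ring and the terminal methylene C6. In the product H9 has arrived on C6, which is now a methyl group, and C9 has become the terminal methylene. The carbon chain has to answer to that. C9-C1 rises to a double bond. C1-C4 drops to a single bond. C4-C3 rises to a double bond. C3-C6 drops to a single bond. The nitrophenyl ring is drawn the same on both sides of the arrow.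

That is all the drawing tells. What has to be known beyond it? Where do H9, C9 and C6 stand at the start of the stretch in which the bonds change, and what is the energy there? Where on that stretch does the transition state lie? How far has each of the two bonds to H9 come at that place? How high is the barrier? And does the path pass through one stage or several?

Two conventions must be fixed, otherwise the numbers mean nothing. For the bonds, bond orders are Wiberg bond orders in the IAO basis. For the energies, the level is B3LYP-D3(BJ)/def2-SVP in the gas phase and the energies are given in electronic energy, unless something else is named; a barrier is counted from the minimum at the reactant end of the path.

Now to the reactant end, with an eye on the distance from H9 to each of its two carbon partners. 3% into the stretch of the path in which the bonds change, the electronic energy at B3LYP-D3(BJ)/def2-SVP in the gas phase stands at 13.2 kcal/mol above the minimum at the reactant end of the path; H9-C6 is 2.02 Å long (bond order 0.05), H9-C9 is 1.11 Å long (0.90).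

The next thing to ask for is the top of the path. According to the calculation, the transition state lies at 49% of the stretch of the path in which the bonds change. What does H9 look like there, between its two carbons? 49% into the stretch of the path in which the bonds change, the electronic energy at B3LYP-D3(BJ)/def2-SVP in the gas phase stands at 32.4 kcal/mol above the minimum at the reactant end of the path; H9-C6 is 1.43 Å long (bond order 0.47), H9-C9 is 1.43 Å long (0.46).

A sceptic wants the same matter judged by a separate criterion. Where does each bond to H9 pass through the middle of its own change? H9-C9 is half changed at 48% of the stretch of the path in which the bonds change. H9-C6 is half changed at 50% of that stretch. On the comparison at the saddle point itself, H9-C9 and H9-C6 are about equally far along at the transition state. As to its character, judged by how far the bond changes have come, the transition state is central.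

Is there any resting place for H9 along the way? In the computed profile, the path runs in one stage.

How high is the climb, then? The path's own level yields a 32.4 kcal/mol barrier in electronic energy above the minimum at the reactant end of the path at B3LYP-D3(BJ)/def2-SVP in the gas phase. One functional is one opinion, and a second evaluation on the same geometries returns a 37.1 kcal/mol barrier in electronic energy above the minimum at the reactant end of the path at ωB97M-V/def2-TZVP//B3LYP-D3(BJ)/def2-SVP in the gas phase.

What remains is the product end, again with the two distances from H9 as the thing to inspect. 98% into the stretch of the path in which the bonds change, the electronic energy at B3LYP-D3(BJ)/def2-SVP in the gas phase stands at 13.6 kcal/mol above the minimum at the reactant end of the path; H9-C6 is 1.11 Å long (bond order 0.89), H9-C9 is 2.03 Å long (0.05).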